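Start with what sits on the reacting atoms. In `CC(=O)c1ccc(/[CH:6]=[S+:5]/[O-:2])cc1`, carbon C6 carries one hydrogen and a benzene ring, and that ring has an acetyl group at the para position. C6 is double-bonded to S5, and S5 is singly bonded to O2; S5 bears a formal plus charge and O2 a formal minus charge. In `CC(=O)[C:1]#[CH:3]`, C1 carries an acetyl group and is triple-bonded to C3, the end of the alkyne, which carries one hydrogen. So one carbon of the triple bond has the acetyl group right beside it, and the other has only its hydrogen.

The sulfur-bearing partner offers a three-atom run, C6, S5, O2, with a carbon at one end and an oxygen at the other. The alkyne offers two carbons. Joining the two partners end to end closes a ring, and the product as drawn is `CC(=O)c1ccc([C@@H:6]2[S:5][O:2][CH:3]=[C:1]2C(C)=O)cc1`. Read round that ring and you get C6, S5, O2, C3, C1 and back to C6. So the acetyl-bearing carbon C1 is the one joined to C6, and the hydrogen-bearing carbon C3 is the one joined to O2. The two new bonds are C6-C1 and O2-C3, and both belong to the same step. Sulfur stays in the ring between C6 and O2. C6-S5 drops to a single bond, and the triple bond C1-C3 ends as a double bond inside the ring. At the saddle point the reacting atoms form a ring of five atoms.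

No structure was relaxed in a solvent: each number there rests on single points at the gas-phase geometries and is set against the gas phase; energies are electronic, at B3LYP-D3(BJ)/def2-SVP, the barrier counted from the complex of the two partners; 0.5 kcal/mol or less counts as about the same. For this ring closure the calculation finds a barrier of 12.4 kcal/mol in the gas phase. C1 keeps its acetyl group, and the benzene ring keeps its own. With the conductor-like model, acetonitrile raises the barrier by 0.7 kcal/mol; toluene raises it by 0.4 kcal/mol: the second counts as about the same as in the gas phase. C3 keeps its hydrogen in the product, and C6 keeps both its hydrogen and its benzene ring. With SMD, acetonitrile raises the barrier by 0.5 kcal/mol; toluene raises it by 0.2 kcal/mol: both count as about the same as in the gas phase. As drawn, the product carries no formal charge on S5 or O2. The conductor-like model and SMD lie within 0.5 kcal/mol of each other in the barrier, for each solvent. C6 carries four different groups in the product. The charges are IAO charges. The labelled atoms are C6, S5 and O2 of the sulfur-bearing partner and C1 and C3 of the alkyne: C6-C1 and O2-C3 are new bonds, C6-S5 drops to a single bond, and C1-C3 goes from a triple bond to a double bond. The labelled atoms bear 0.46 e less charge, whatever its sign, at the transition state than at the reactant end of the path. Of every 100 steps computed alike whose labelled atoms bear over 0.10 e less charge, signs aside, at the transition state, acetonitrile in the conductor-like model lowers the barrier in 31, leaves it about the same in 36 and raises it in 33: this step is one of the 33 with the higher barrier; in SMD acetonitrile leaves this step's barrier about the same. The def2-SVP basis is too small for the bonds of oxidised sulfur. B3LYP-D3(BJ)/def2-SVP puts this step's gas-phase barrier too low: on the same geometries ωB97M-V/def2-TZVP gives 20.7 kcal/mol.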